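`F/[CH:2]=[CH:6]/[CH:3]=[CH2:5].O=C1C=CC(=O)[CH:1]=[C:7]1F`

One group is changed between the two reactions: the substituent on C2 of the diene, a fluoro group in `C=C/C=C/F` and a methyl group in `C=C/C=C/C`. The partner in both cases is `O=C1C=CC(=O)[C:7](F)=[CH:1]1`, a six-membered ring with two carbonyl groups and a ring double bond between C1 and C7, with a fluorine on C7. The fluoro reaction, with its labels, is `F/[CH:2]=[CH:6]/[CH:3]=[CH2:5].O=C1C=CC(=O)[CH:1]=[C:7]1F>>O=C1C=CC(=O)[C@@H:1]2[CH2:5][CH:3]=[CH:6][C@H:2](F)[C@:7]12F`, and the methyl reaction carries the same labels. Two bonds form in the step: C5, the methylene end of the diene, bonds to C1, and C2 bonds to C7, so a new six-membered ring closes. Within the diene unit, C3-C6 rises to a double bond, while C5-C3 and C6-C2 each drop to a single bond; C1-C7 also drops to a single bond. The varied group sits directly on C2, an atom that gains a bond, and C5 stands at the other end of the diene, three bonds away from C2.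

What does replacing the methyl group by the fluoro group do to the barrier? Does the change show up in C2-C7, the bond at the substituted carbon, in C5-C1 at the other end of the diene, or in both? And where does the step end in each case?

Energies are given in electronic energy at ωB97M-V/def2-TZVP//B3LYP-D3(BJ)/def2-SVP in the gas phase, unless something else is named, and a barrier is counted from the separated molecules. In the calculation, going from the methyl member to the fluoro member raises the barrier in electronic energy above the separated molecules at ωB97M-V/def2-TZVP//B3LYP-D3(BJ)/def2-SVP in the gas phase by 2.6 kcal/mol, from 13.4 kcal/mol to 16.0 kcal/mol.

The change stands on C2. The bond to ask about next is C2-C7. At the two transition states, C2-C7 at the transition state of the methyl member, 2.60 Å, is longer than that bond at the transition state of the fluoro member, 2.39 Å. The other new bond is C5-C1, and here too the two structures can be set side by side: C5-C1 at the transition state of the fluoro member, 2.06 Å, is longer than that bond at the transition state of the methyl member, 1.97 Å. Each transition state also has its own pair of lengths. Within the fluoro member, C5-C1 at the transition state of the fluoro member, 2.06 Å, is shorter than C2-C7, 2.39 Å. Within the methyl member, C2-C7 at the transition state of the methyl member, 2.60 Å, is longer than C5-C1, 1.97 Å.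

Lengths can now be joined by bond orders; bond orders are Wiberg bond orders in the IAO basis, at B3LYP-D3(BJ)/def2-SVP. For the methyl member, at the transition state of the methyl member, C2-C7 is less advanced than C5-C1. Across the pair, the mean share of their change in bond order that the two forming bonds have made at the transition state of the methyl member, 34%, and that at the transition state of the fluoro member, 35%, are about the same. How evenly do the two new bonds develop? The synchronicity at the transition state of the methyl member, 0.55, is smaller than that at the transition state of the fluoro member, 0.73. And where do the two structures stand on the path? The transition state is early in both members.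

Where does the step end? The reaction energy in electronic energy between the separate, relaxed molecules of the two sides at ωB97M-V/def2-TZVP//B3LYP-D3(BJ)/def2-SVP in the gas phase for the methyl member, -43.1 kcal/mol, is higher than that for the fluoro member, -44.9 kcal/mol. The energies of the geometry optimisation itself provide a second pair of barriers, and the barrier in electronic energy above the separated molecules at B3LYP-D3(BJ)/def2-SVP in the gas phase for the methyl member, 5.0 kcal/mol, is lower than that for the fluoro member, 9.0 kcal/mol.

Does the C5-C1 distance at the transition state go along with the barrier in this pair?

In this pair the lower barrier in electronic energy above the separated molecules at ωB97M-V/def2-TZVP//B3LYP-D3(BJ)/def2-SVP in the gas phase goes with the shorter C5-C1 distance at the transition state.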